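Trifluoromethyl member: `FC(F)(F)[C:3]#[N+:4][S-:9].C/[N:5]=[CH:7]/CC(F)F>>C[N:5]1[C:3](C(F)(F)F)=[N:4][S:9][C@H:7]1CC(F)F`

Cyanomethyl member: `N#CC[C:3]#[N+:4][S-:9].C/[N:5]=[CH:7]/CC(F)F>>C[N:5]1[C:3](CC#N)=[N:4][S:9][C@H:7]1CC(F)F`

One class holds both reactions shown: taken from left to right as drawn, either one is a 1,3-dipolar cycloaddition of a nitrile sulfide to an imine.

The one change between the two: the group on C3, a trifluoromethyl group in the trifluoromethyl member, a cyanomethyl group in the cyanomethyl member. Left-hand side of each: two separate molecules. One is the nitrile sulfide, a chain of C3, N4 and S9, with a triple bond C3-N4, a formal plus on N4 and a formal minus on S9. The other is the imine: N5 carries a methyl group and a double bond to C7, and C7 carries a difluoroethyl group. Right-hand side: one neutral molecule, a five-membered ring. Ring atoms in order: N5, C3, N4, S9, C7. New on the right are two bonds, C3-N5 and S9-C7. No bond is gone outright. C3-N4, triple on the left, is a double bond on the right, and N5-C7 drops to a single bond. The formal charges on N4 and S9 are gone. Now the changed group: it sits directly on C3, an atom whose bonds change, on both sides. On the left, C3 is the nitrile sulfide carbon; on the right, it is the ring carbon between N5 and N4. In the trifluoromethyl member, the carbon bonded to C3 bears three fluorines. In the cyanomethyl member, that carbon is a methylene, and the cyano group stands on it.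

The structures of reactants and products were optimised once, at B3LYP-D3(BJ)/def2-SVP, and both levels use them; a difference of 1.0 kcal/mol or less is too close to call; above that, the lower reaction energy is the more negative or less positive one; what is compared throughout is the electronic reaction energy in the gas phase; both reaction energies are defined alike: the difference between the separate, relaxed molecules of the two sides, with the left-hand side subtracted.

The reaction energies at B3LYP/def2-SVP are -40.8 kcal/mol (the trifluoromethyl member) and -39.7 kcal/mol (the cyanomethyl member); the difference comes to 1.1 kcal/mol, and the lower value belongs to the trifluoromethyl member.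

At B3LYP-D3(BJ)/def2-SVP the reaction energy of the trifluoromethyl member is -49.8 kcal/mol and that of the cyanomethyl member -50.9 kcal/mol: a difference of 1.1 kcal/mol, and the cyanomethyl member lies lower.

On paper, the cyanomethyl member's reaction forwards and the trifluoromethyl member's backwards add up to an exchange, whose energy is the cyanomethyl member's reaction energy less the trifluoromethyl member's.

From B3LYP/def2-SVP to B3LYP-D3(BJ)/def2-SVP, -9.0 kcal/mol is the shift of the trifluoromethyl member's reaction energy and -11.2 kcal/mol that of the cyanomethyl member's: the difference goes from +1.1 kcal/mol to -1.1 kcal/mol, a change of 2.2 kcal/mol.

Within the class (71 counted pairs from 58 reactions), a pair's difference changes by a median of 1.6 kcal/mol, against 9.8 kcal/mol for a reaction energy alone, both as sizes; in eight pairs out of ten the change is 2.1 kcal/mol or less; 50 pairs can be ranked at B3LYP/def2-SVP, and at B3LYP-D3(BJ)/def2-SVP the ranking is unchanged in 41, reversed in 2 and lost, as too close, in 7; this pair is one of the pairs counted for the class.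

Looking ahead to the next pair of this class, carry the difference at B3LYP/def2-SVP over unchanged; eight times out of ten the difference at B3LYP-D3(BJ)/def2-SVP lies within 2.1 kcal/mol of that; of the 50 ranked pairs the ranking survives in 41; single reaction energies are shifted at least twice as much, 9.8 kcal/mol against 1.6 kcal/mol in the median; whether either level is right in itself, these counts do not say.

Carried over unchanged, this pair's difference would be off by 2.2 kcal/mol, outside the 2.1 kcal/mol allowed; the ranking is reversed: the trifluoromethyl member lies lower at B3LYP/def2-SVP, the cyanomethyl member at B3LYP-D3(BJ)/def2-SVP.

How often such an estimate holds was counted on some computed cases of the class; for further cases it may hold less often.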